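What can be taken from the drawing alone? `C(CCC/C=C\C=C\[C@H]([OH:7])C)C.O=[C:8]([n+:2]1ccc(cc1)N(C)C)C.O=[C:6]([O-:3])C>>C[C@H](/C=C/C=C\CCCCC)[O:7][C:8](=O)C.[OH:3][C:6](=O)C.CN(C)c1cc[n:2]cc1`. O7 carries H7 and stands on a stereocentre that also bears a methyl group and a chain with two carbon-carbon double bonds. C8 carries a methyl group and a doubly bonded oxygen, and its third neighbour is N2, the ring nitrogen with the formal positive charge. A dimethylamino group stands on the ring carbon opposite N2. O3 bears the formal negative charge and sits on C6, which also carries a methyl group and a second oxygen.

Comparing the two sides, O7-C8 forms, H7-O3 forms, C8-N2 breaks and O7-H7 breaks. In the products O7 carries the acetyl group, O3 carries the former H7, and N2 is a neutral ring nitrogen. The change drawn is an acyl transfer from an acyl pyridinium ion to an alcohol, with a carboxylate taking the proton.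

The drawing says nothing about the saddle point itself. How long is each of these bonds there? What bond order does each carry? How high is the barrier?

The transition state has O7-C8 of length 1.80 Å and H7-O3 at 1.25 Å and C8-N2 at 1.55 Å and O7-H7 at 1.17 Å in the transition state. Those distances need a yardstick. What do the bonds that break measure among the reactants? The computed structure has C8-N2 at 1.46 Å at the path's start and an O7-H7 distance of 1.00 Å in the path's first minimum. And what do the bonds that form measure among the products? The optimised structure there has an O7-C8 distance of 1.35 Å in the path's last minimum and an H7-O3 distance of 0.98 Å in the path's last minimum.

Distances alone give no bond order, and that has to be asked for separately. Here bond orders are of Wiberg's kind, by GFN2-xTB. For the bonds that form, the saddle point carries O7-C8 with a bond order of 0.45 in the transition structure and H7-O3 with a bond order of 0.39. For the bonds that break, it carries C8-N2 with a bond order of 0.78 and O7-H7 with a bond order of 0.45. What of C6-O3, drawn as a single bond on both sides? The computed structure has C6-O3 with a bond order of 1.33.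

The energy remains unknown, and its terms have to be stated before any value means anything. Energies and coordinates were taken from a neural network potential, OrbMol v2. The potential imitates ωB97M-V/def2-TZVPD. A small network taught on like steps at the potential's target DFT level adjusted the electronic energies and left the geometries unchanged. For the energies, the zero is the minimum on the reactant side, with gas-phase electronic energy; in that minimum the molecules form one complex. How high, then, is the barrier? The computation shows a barrier that comes to 9.7 kcal/mol. And what is the energy balance of the step? The computed value is a -18.0 kcal/mol reaction energy from one end of the path to the other, where the products stay together as one complex. Just one starting conformer and arrangement of the partners was followed. Zero-point energy is not part of the electronic energies, and a hydrogen moves in this step. At the end of this path the pyridine has left the carbon; a shallow tetrahedral adduct on the way is not ruled out at the reference level.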